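Notes to self on the methyl shift in `C[C:9](=[O:1])[N:8](C=O)[CH3:3]`, which ends as `C/[C:9]([O:1][CH3:3])=[N:8]\C=O`.

Start with what sits where. N8 carries three carbon groups: the methyl carbon C3, a formyl group, and the acetyl carbon C9. C9 bears a methyl group of its own and the carbonyl oxygen O1. In the product C3 hangs on O1, and N8 keeps only the formyl group and C9. So C3-O1 forms and C3-N8 breaks. As drawn, N8-C9 rises to a double bond and C9-O1 drops to a single bond. The reacting atoms C3, N8, C9 and O1 make up a ring of four atoms at the transition state.

What would one expect with nothing but the drawings? The forecaster reasoned that a methyl carbon has neither a lone pair nor a pi system with which to bridge the two heteroatoms. It pictured the migrating carbon at the top as a flattened, cation-like fragment between nitrogen and oxygen, and it thought that this should cost much energy. The formyl group was expected to weaken the bond from methyl to nitrogen somewhat, and the acetyl methyl was expected to make the oxygen a more willing receiver. The forecaster judged that the four-membered passage would still decide the height of the barrier. On the sequence, the forecaster argued that the bond to nitrogen would have to stretch a good way before oxygen could start to bond, so that the breaking should run ahead of the forming. The forecaster thought the product would be the less stable side, so the top of the path should look like the product. It also expected the methyl group to slide across in one continuous motion.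

Conventions for everything below: energies are given in electronic energy at B3LYP-D3(BJ)/def2-SVP in the gas phase, unless something else is named, and a barrier is counted from the minimum at the reactant end of the path. Also, the bond orders are of Wiberg's kind, in the IAO basis and the charges are IAO charges.

Now along the path, watching where C3 stands between its two partners. Near the reactant end, at 2% of the stretch of the path in which the bonds change the electronic energy at B3LYP-D3(BJ)/def2-SVP in the gas phase is 28.7 kcal/mol above the minimum at the reactant end of the path, with C3-O1 at 2.38 Å (bond order 0.02), C3-N8 at 1.71 Å (0.89). The next thing to find is the top of the climb. There the calculation finds a barrier of 73.3 kcal/mol in electronic energy above the minimum at the reactant end of the path at B3LYP-D3(BJ)/def2-SVP in the gas phase. A single point on the same geometry yields a barrier of 74.7 kcal/mol in electronic energy above the minimum at the reactant end of the path at ωB97M-V/def2-TZVP//B3LYP-D3(BJ)/def2-SVP in the gas phase. On the height: the blind forecast of 62.0 kcal/mol for the barrier in electronic energy above the minimum at the reactant end of the path at B3LYP-D3(BJ)/def2-SVP in the gas phase came out 11.3 kcal/mol too low.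

Where does the top lie within the bond changes? The transition state lies at 54% of the stretch of the path in which the bonds change. The blind forecast that the transition state would be late does not hold: judged by how far the bond changes have come, the transition state is central.

Do the two bonds to C3 change one after the other? As for that question, the forecast that C3-N8 would change before C3-O1 along the path stays open: the calculation does not settle it.

Then look at C3 once more, close to the product end, where at 97% of the stretch of the path in which the bonds change the electronic energy at B3LYP-D3(BJ)/def2-SVP in the gas phase is 43.2 kcal/mol above the minimum at the reactant end of the path, with C3-O1 at 1.60 Å (bond order 0.85), C3-N8 at 2.35 Å (0.04).

Last point to note, the overall shape of the path: the blind forecast that the path would run in one stage holds: the path has a single stage.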